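`C1C[N+:4]([O-:2])=[CH:5]C1.C[N:1]=[CH2:3]`

Student: How do these two molecules close their new ring, and how high is the climb on the way there?

Tutor: Start with the ring of five atoms in which the bonds change, O2, N4, C5, N1 and C3, in the reaction as drawn: `C1C[N+:4]([O-:2])=[CH:5]C1.C[N:1]=[CH2:3]>>C[N:1]1[C@H:5]2CCC[N:4]2[O:2][CH2:3]1`.

As drawn, from left to right, this step is a 1,3-dipolar cycloaddition of a nitrone to an imine.

Partner A is `[O-:2][N+:4]1=[CH:5]CCC1`, which bears O2, N4 and C5, and partner B is `[CH2:3]=[N:1]C`, which bears N1 and C3.

In partner A, O2 carries the negative charge and N4 the positive one, and N4 is double-bonded to C5, which bears one hydrogen. In partner B, N1 bears the methyl group and is double-bonded to C3, a methylene end. Two bonds have to form, C5-N1 and O2-C3, while C5-N4 and N1-C3 each drop to a single bond. O2-N4 is drawn single on both sides.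

Now ask what is open. Do the new bonds close in one movement, or one after the other? How far has each come at the transition state? Which partner gives electrons, and what does it cost to bend each one into shape?

The transition state in the calculation is exo, with the methyl group as reference. Its geometry has lengths of 2.04 Å for C5-N1 and 1.95 Å for O2-C3 at the transition state, and the product end of the path has C5-N1 measuring 1.46 Å at the product end of the path and O2-C3 measuring 1.43 Å.

For the bonding itself, by bond order is meant the Wiberg bond order in the IAO basis, by charge the IAO charge, at B3LYP-D3(BJ)/def2-SVP. The path has a single stage, and along the path O2-C3 and C5-N1 change together. How far have the two come? C5-N1 has covered 42% of the way to its product bond order at the transition state, and O2-C3 has covered 47% of the way to its product bond order.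

What of the bonds that the reactants bring along? The saddle point has a C5-N4 bond order of 1.34 at the transition state, an N1-C3 bond order of 1.49 and an O2-N4 bond order of 1.15.

Where does this point lie between reactants and product? On average the two forming bonds stand at 44% of their change in bond order, and this is a central transition state.

Which way do electrons move? Partner A has given up 0.06 e of charge at the transition state, and partner B has taken up 0.06 e of charge at the transition state.

Energies enter from here on: unless something else is named, an energy here is an electronic energy at ωB97M-V/def2-TZVP on geometries from B3LYP-D3(BJ)/def2-SVP in the gas phase, and a barrier is counted from the separated molecules. Which pair of frontier orbitals stands closer? The gap from the HOMO of partner A to the LUMO of partner B at B3LYP-D3(BJ)/def2-SVP, 5.5 eV, is smaller than the gap from the HOMO of partner B to the LUMO of partner A at B3LYP-D3(BJ)/def2-SVP, 6.5 eV.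

What does the bending cost? The electronic distortion energy of partner B at B3LYP-D3(BJ)/def2-SVP in the gas phase, 9.1 kcal/mol, is smaller than that of partner A, 19.9 kcal/mol.

What do the bent partners receive from each other? Between them the calculation has an electronic interaction energy of -21.1 kcal/mol between the two distorted partners at the transition state at B3LYP-D3(BJ)/def2-SVP in the gas phase.

How high is the climb, then? The computed answer is a barrier of 10.4 kcal/mol in electronic energy above the separated molecules at ωB97M-V/def2-TZVP//B3LYP-D3(BJ)/def2-SVP in the gas phase.

And where does the step end? The fused product stands at a -27.7 kcal/mol reaction energy in electronic energy between the separate, relaxed molecules of the two sides at ωB97M-V/def2-TZVP//B3LYP-D3(BJ)/def2-SVP in the gas phase.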